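In `Clc1[c:9]c(cc(c1F)Cl)N(C[CH:5]=[CH2:1])C(=O)c1cc(c(Cl)cc1Cl)S(N1CCOCC1)(=O)=O>>C1CN(CCO1)S(=O)(=O)c1cc(C(=O)N2C[C@@H:5]([CH2:1])[c:9]3c2cc(c(c3Cl)F)Cl)c(Cl)cc1Cl` the bond to be made is C5-C9. C1-C5 falls to a single bond. The reaction is a five-membered ring closure by an aryl radical onto an allyl group.

What stands around these atoms? C9 is the radical carbon of the aryl ring. One of its neighbours bears the amide nitrogen and the other bears a chlorine, and a fluorine and a second chlorine sit further round that ring. C5 is the inner carbon of the allyl group, bonded to the methylene on the nitrogen. C1 is the terminal methylene, which carries the radical in the product. The new ring holds the nitrogen, its methylene, C5, C9 and the ring carbon that bears the nitrogen.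

A drawing gives no distances, so what has to be known? How close do C5 and C9 stand at the transition state? Does C1-C5 there measure as a double bond or as a single one?

The computation returns C5-C9 at 2.34 Å at the saddle point, and for comparison C5-C9 measuring 1.52 Å at the end of the path. The second question needs three structures side by side: C1-C5 measuring 1.33 Å at the path's start, C1-C5 measuring 1.34 Å at the saddle point and C1-C5 measuring 1.49 Å at the end of the path.

Geometry says nothing about cost, and a sceptic asks for that separately. For the energies, gas-phase electronic energy is meant, counted from the path's first minimum. The neural network potential OrbMol v2 gave both geometries and energies.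

How high is the climb? The step has a 1.2 kcal/mol barrier. And where does the step finish? The answer is a reaction energy that comes to -38.7 kcal/mol between the minima at either end. A single initial conformer stands behind the barrier. The potential approximates ωB97M-V in def2-TZVPD.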